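How close must the two reacting carbons stand at the saddle point, and what does reaching it cost? I begin with the drawing: `[C@H](C1[C@H](O)[C@H]2[C@@H](CC=1C)OC([C:5]2=[CH2:1])=O)(C)CCCO.C1[CH:2]CCCC1>>[CH:2]1([CH2:1][C:5]2[C@H]3[C@H](C(=C(C[C@H]3OC2=O)C)[C@H](CCCO)C)O)CCCCC1`. The step is an addition of a carbon radical to the methylene end of an alkene that bears a carbonyl group.

Now I read the left side. The substrate has two fused rings: a five-membered ring ester and a six-membered carbon ring. The six-membered ring carries a methyl group, a hydroxyl group and a side chain that finishes in a second hydroxyl group. It also holds a ring double bond, and I see that bond drawn unchanged on the right.

The reacting double bond is C1-C5. C1 is the methylene carbon, with two hydrogens. C5 belongs to the five-membered ring and is bonded to the carbonyl carbon. In the cyclohexyl radical, the unpaired electron sits on C2, which carries one hydrogen.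

On the right, one new bond appears. C1-C2 forms. C1-C5 turns into a single bond. Nothing breaks. C5 is the radical carbon in the product, beside the carbonyl carbon.

I have two questions about geometry. How long is C1-C2 at the saddle point? Does C1-C5 there stand nearer its length in the reactant or its length in the product?

In the reactant I read C1-C5 at 1.33 Å at the path's start. The transition state has C1-C2 at 2.37 Å at the saddle point and C1-C5 at 1.35 Å at the saddle. The product has a C1-C2 distance of 1.54 Å at the path's product end and C1-C5 at 1.48 Å at the product end of the path.

Now for the cost. How high is the climb, and where does the step finish? For the energies, the measure is gas-phase free energy (298 K, 1 atm, Grimme's treatment of low modes), from the two partners' complex. The neural network potential OrbMol v2 produced both energies and geometries. This step has a barrier of 3.6 kcal/mol. On the product side I find a -25.6 kcal/mol reaction energy between the minima at either end. The barrier counts from a single arrangement and conformer of the partners, and a lower one is not ruled out. The potential aims to copy ωB97M-V in def2-TZVPD.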